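Read the groups off the drawn reaction first: `COC(=O)C[C:1]#[N+:9][S-:5].C[C:3]#[C:4]C=O>>COC(=O)C[c:1]1[n:9][s:5][c:4](C=O)[c:3]1C`. In the first molecule, C1 carries a methylene group, and that methylene group bears a methyl ester group. C1 is triple-bonded to N9, which has a positive formal charge. N9 is bonded to S5, which has a negative formal charge. In the second molecule, C3 carries a methyl group and C4 carries an aldehyde group, with a triple bond between C3 and C4.

What has to happen? Two bonds form: C1-C3 and S5-C4. The product has a five-membered ring. The step drawn here, read from left to right, is a 1,3-dipolar cycloaddition of a nitrile sulfide to an alkyne.

How high should the barrier be, and how much energy should the step release? The forecaster reasoned that the nitrile sulfide was a high-energy dipole needing small energy to bend toward the addition geometry. It thought that the frontier orbitals of the partners would lie close together. It reasoned that the aldehyde group would lower the empty orbital of the alkyne. The methyl group should add only mild resistance, and the ester chain should be a spectator. For the energy released, the forecaster reasoned that two pi bonds would be traded for two new bonds. It argued that consuming the fragile dipole would add to the driving force, and that the new ring would add further.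

So what is the height of the saddle point? For everything that comes next, energies are given in electronic energy at ωB97M-V/def2-TZVP//B3LYP-D3(BJ)/def2-SVP in the gas phase, unless something else is named, and a barrier is counted from the separated molecules. The calculation finds a 9.9 kcal/mol barrier in electronic energy above the separated molecules at ωB97M-V/def2-TZVP//B3LYP-D3(BJ)/def2-SVP in the gas phase. The blind forecast of 11.0 kcal/mol for the barrier in electronic energy above the separated molecules at ωB97M-V/def2-TZVP//B3LYP-D3(BJ)/def2-SVP in the gas phase lies 1.1 kcal/mol over the calculated value and counts as a hit.

Does the count change with its starting point? From the gathered partners, the same saddle point stands at a 19.5 kcal/mol barrier in electronic energy above the complex of the two partners at ωB97M-V/def2-TZVP//B3LYP-D3(BJ)/def2-SVP in the gas phase. Counted from the complex of the two partners the barrier in electronic energy at B3LYP-D3(BJ)/def2-SVP in the gas phase is 12.6 kcal/mol higher than counted from the separated molecules. Keep basis-set superposition in mind: with a double-zeta basis, partners that sit close use each other's basis functions, so the complex and the saddle point both come out a few kcal/mol too low relative to the separated molecules.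

What does the choice of method do to the same structures? The barrier in electronic energy above the separated molecules in the gas phase, always with the saddle point and the minima on both sides as optimised at B3LYP-D3(BJ)/def2-SVP, comes to 4.4 kcal/mol at B3LYP-D3(BJ)/def2-SVP, 13.4 kcal/mol at B3LYP/6-31G(d), 7.8 kcal/mol at B3LYP-D3(BJ)/def2-TZVP, 9.2 kcal/mol at ωB97X-D/def2-SVP and 9.9 kcal/mol at ωB97M-V/def2-TZVP. Take the three shifts one at a time. In electronic energy in the gas phase, the change from B3LYP-D3(BJ)/def2-SVP to B3LYP-D3(BJ)/def2-TZVP//B3LYP-D3(BJ)/def2-SVP raises the barrier, counted from the separated molecules, by 3.4 kcal/mol. Next, in electronic energy in the gas phase, the change from B3LYP-D3(BJ)/def2-SVP to ωB97X-D/def2-SVP//B3LYP-D3(BJ)/def2-SVP raises the barrier, counted from the separated molecules, by 4.9 kcal/mol. Then, in electronic energy in the gas phase, the change from B3LYP-D3(BJ)/def2-SVP to B3LYP/6-31G(d)//B3LYP-D3(BJ)/def2-SVP raises the barrier, counted from the separated molecules, by 9.1 kcal/mol.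

What does a surrounding continuum do to the count? Going from the gas phase to a conductor-like polarizable continuum model of toluene at B3LYP-D3(BJ)/def2-SVP, in electronic energy, raises the barrier, counted from the separated molecules, by 2.3 kcal/mol. With the second model of that solvent, going from the gas phase to the SMD (solvation model based on density) continuum model of toluene at B3LYP-D3(BJ)/def2-SVP, in electronic energy, raises the barrier, counted from the separated molecules, by 3.8 kcal/mol. Acetonitrile comes next: going from the gas phase to a conductor-like polarizable continuum model of acetonitrile at B3LYP-D3(BJ)/def2-SVP, in electronic energy, raises the barrier, counted from the separated molecules, by 4.0 kcal/mol. For the second model of that solvent, going from the gas phase to the SMD (solvation model based on density) continuum model of acetonitrile at B3LYP-D3(BJ)/def2-SVP, in electronic energy, raises the barrier, counted from the separated molecules, by 4.9 kcal/mol.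

Where does the step lead? The path has a reaction energy of -72.2 kcal/mol in electronic energy between the minima at the two ends of the path at B3LYP-D3(BJ)/def2-SVP in the gas phase. The path also has a reaction energy of -80.1 kcal/mol in electronic energy between the minima at the two ends of the path at ωB97M-V/def2-TZVP//B3LYP-D3(BJ)/def2-SVP in the gas phase. The step has a reaction energy of -89.4 kcal/mol in electronic energy between the separate, relaxed molecules of the two sides at ωB97M-V/def2-TZVP//B3LYP-D3(BJ)/def2-SVP in the gas phase. The blind forecast of -75.0 kcal/mol for the reaction energy in electronic energy between the separate, relaxed molecules of the two sides at ωB97M-V/def2-TZVP//B3LYP-D3(BJ)/def2-SVP in the gas phase lies 14.4 kcal/mol over the calculated value.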